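How high is the barrier for `c1ccc([N+:2](=[CH2:3])[O-:8])cc1.c1cncc([C:5]#[CH:1])c1>>c1ccc([N:2]2[CH2:3][C:5](c3cccnc3)=[CH:1][O:8]2)cc1`, and how far does that number differ from one level of theory to another?

Start with the bonds. Two have to be made: C3-C5 and O8-C1. C3 is the methylene carbon on N2, O8 is the oxygen on N2, and N2 also carries the phenyl ring. C5 and C1 are the two alkyne carbons: C5 bears the pyridine ring and C1 bears a hydrogen. No bond is drawn as broken, but C3-N2 drops to a single bond, and the triple bond C5-C1 ends as a double bond. The formal charges on N2 and O8 are gone in the drawn product.

The step drawn here, read from left to right, is a 1,3-dipolar cycloaddition of a nitrone to an alkyne. At the saddle point the reacting atoms form a ring of five atoms. The saddle point and the minima on both sides were optimised at B3LYP-D3(BJ)/def2-SVP, and every other level here is a single point on those geometries.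

Now your question can be put precisely. How high does the saddle point stand above the separated molecules? How far does that number shift when the level is exchanged? We will take the shifts in turn, and the barriers themselves after them.

Energies are given in electronic energy at B3LYP-D3(BJ)/def2-SVP in the gas phase and a barrier is counted from the separated molecules, unless something else is named.

Begin with the level that keeps the functional of the geometry's level and takes another basis set. From B3LYP-D3(BJ)/def2-SVP to B3LYP-D3(BJ)/6-31G(d)//B3LYP-D3(BJ)/def2-SVP the barrier, counted from the separated molecules, moves by 0.7 kcal/mol: the two values count as about the same; both barriers are in electronic energy in the gas phase.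

Next come two other functionals, each with a basis set of its own. From B3LYP-D3(BJ)/def2-SVP to ωB97M-V/def2-TZVP//B3LYP-D3(BJ)/def2-SVP the barrier, counted from the separated molecules, rises by 4.8 kcal/mol; both barriers are in electronic energy in the gas phase. From B3LYP-D3(BJ)/def2-SVP to ωB97X-D/6-311+G(d,p)//B3LYP-D3(BJ)/def2-SVP the barrier, counted from the separated molecules, rises by 5.5 kcal/mol; both barriers are in electronic energy in the gas phase.

What, then, are the barriers themselves, in the same order, with the geometry's own level in front? On the geometries optimised at B3LYP-D3(BJ)/def2-SVP, the saddle point's and those of the minima on both sides, the barrier in electronic energy above the separated molecules in the gas phase comes to 5.7 kcal/mol at B3LYP-D3(BJ)/def2-SVP, 5.0 kcal/mol at B3LYP-D3(BJ)/6-31G(d), 10.5 kcal/mol at ωB97M-V/def2-TZVP and 11.2 kcal/mol at ωB97X-D/6-311+G(d,p).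

What about the other end of the path, where the ring of the product is closed? For the optimised minima, the calculation gives a reaction energy that comes to -55.2 kcal/mol in electronic energy between the separate, relaxed molecules of the two sides at B3LYP-D3(BJ)/def2-SVP in the gas phase. Next in the same order stands a reaction energy that comes to -55.0 kcal/mol in electronic energy between the separate, relaxed molecules of the two sides at B3LYP-D3(BJ)/6-31G(d)//B3LYP-D3(BJ)/def2-SVP in the gas phase. After it comes a reaction energy that comes to -53.0 kcal/mol in electronic energy between the separate, relaxed molecules of the two sides at ωB97M-V/def2-TZVP//B3LYP-D3(BJ)/def2-SVP in the gas phase. The last of the four is a reaction energy that comes to -52.1 kcal/mol in electronic energy between the separate, relaxed molecules of the two sides at ωB97X-D/6-311+G(d,p)//B3LYP-D3(BJ)/def2-SVP in the gas phase.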